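How high is the barrier of the step `CCOC(=O)[C:1]1=[CH:4][CH:9]=[CH:6][C@@:2]1(C)[C:5](=O)OC>>CCOC(=O)[C@:1]1([C:5](=O)OC)[CH:4]=[CH:9][CH:6]=[C:2]1C`, and what does its transition state look like?

The forecaster could see the structures, the bonds that change, the level, the medium and what was asked; it could see no number of the calculation. The step drawn here, read from left to right, is a [1,5]-sigmatropic shift of an acyl group around a cyclopentadiene ring.

The drawn reactant holds a five-membered carbon ring. Going round it, the atoms run C1, C4, C9, C6, C2. C5 is the carbonyl carbon of the methyl ester group. In the reactant C2 carries the methyl group and C5, and C1 carries the ethyl ester group. In the product C1 carries both ester groups, and C2 keeps the methyl group. C5-C2 breaks and C5-C1 forms. C1-C4 drops to a single bond and C9-C6 drops to a single bond, while C4-C9 rises to a double bond and C2-C6 rises to a double bond.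

From the structures one would expect a bridged transition state with C5 partly bonded to both C1 and C2. The forecaster reasoned that the ester group should migrate more easily than an alkyl group because its carbonyl carbon could use an empty pi orbital to interact with the ring pi system. It reasoned that this bridged geometry should have some charge-separated character and be well stabilised. The forecaster expected the ethyl ester on C1 to help the new bond start to form. The forecaster argued that an s-trans arrangement should give less favourable overlap than an s-cis one. The forecaster inferred a figure for the barrier in free energy from these points.

For the geometry, the forecaster reasoned that a step from one cyclopentadiene with one quaternary carbon to another should be close to thermoneutral. The forecaster expected a nearly symmetric transition state with the forming C5-C1 bond slightly longer than the breaking C5-C2 bond. The forecaster concluded that the transition state should be central.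

The first point to settle is the height of the barrier. What follows is free energy (harmonic, 1 atm) at ωB97X-D/def2-SVP on geometries from B3LYP-D3(BJ)/def2-SVP in the gas phase wherever nothing else is named, with each barrier counted from the reactant at its lowest located minimum. On the height itself, the barrier in free energy (harmonic, 1 atm) above the reactant at its lowest located minimum in the gas phase, always with the saddle point and the minima on both sides as optimised at B3LYP-D3(BJ)/def2-SVP, comes to 32.4 kcal/mol at B3LYP-D3(BJ)/def2-SVP, 32.7 kcal/mol at B3LYP/6-31G(d), 33.2 kcal/mol at M06-2X/def2-TZVP, 34.7 kcal/mol at ωB97X-D/6-311+G(d,p) and 33.8 kcal/mol at ωB97X-D/def2-SVP. The blind forecast of 28.0 kcal/mol for the barrier in free energy (harmonic, 1 atm) above the reactant at its lowest located minimum at ωB97X-D/def2-SVP//B3LYP-D3(BJ)/def2-SVP in the gas phase lies 5.8 kcal/mol under the calculated value.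

Does a surrounding continuum shift that barrier? Going from the gas phase to the SMD (solvation model based on density) continuum model of toluene at B3LYP-D3(BJ)/def2-SVP, in electronic energy, moves the barrier, counted from the reactant at its lowest located minimum, by 0.1 kcal/mol, which counts as about the same. Going from the gas phase to the SMD (solvation model based on density) continuum model of acetonitrile at B3LYP-D3(BJ)/def2-SVP, in electronic energy, moves the barrier, counted from the reactant at its lowest located minimum, by 0.2 kcal/mol, which counts as about the same.

The second point is the structure at the top of the climb. The saddle point between the two minima has a single imaginary frequency of 574i cm-1, and the path runs in one stage.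

Now the bond that breaks. The reactant has C5-C2 measuring 1.54 Å at the reactant end of the path, and the saddle point has C5-C2 measuring 1.95 Å at the transition state. The forecast of 2.12 Å for C5-C2 is 0.17 Å longer than the calculated value.

The new bond comes next. The product has C5-C1 measuring 1.53 Å at the product end of the path, and the saddle point has C5-C1 measuring 1.92 Å at the transition state. The forecast of 2.18 Å for C5-C1 is 0.26 Å longer than the calculated value.

The motion across the saddle point involves both of these bonds. C5-C1 makes up 52% of the stretching of the two forming and breaking bonds in the imaginary mode, and C5-C2 makes up 48% of the stretching of the two forming and breaking bonds in the imaginary mode.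

The remaining question is how far the bonds have changed at the saddle point, and how the charges stand there. By bond order is meant the Wiberg bond order in the IAO basis, by charge the IAO charge, at B3LYP-D3(BJ)/def2-SVP. The migrating carbon shows a charge of 0.52 e on C5 at the reactant end of the path and a charge of 0.51 e on C5 at the transition state. The carbon that bears it in the reactant shows a charge of -0.01 e on C2 at the reactant end of the path and a charge of 0.02 e on C2 at the transition state. The carbon that receives it shows a charge of -0.04 e on C1 at the reactant end of the path and a charge of -0.06 e on C1 at the transition state.

The saddle point carries C5-C1 with a bond order of 0.40 and C5-C2 with a bond order of 0.39. In the ring stand C2-C6 with a bond order of 1.35 and C4-C9 with a bond order of 1.45. Also in the ring stand C1-C4 with a bond order of 1.30 and C9-C6 with a bond order of 1.42.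

Counted between the two ends of the path, C5-C1 has covered 44% of the way to its product bond order, and C5-C2 has covered 58% of the way to its product bond order. The two forming and breaking bonds have made 51% of their change in bond order on average, with a synchronicity of 0.86 at the transition state. The blind forecast that the transition state would be central holds: the transition state is central.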